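Let us start with what the drawings hold, two reactions that differ in one group. The formyl member is `O=C[C:3]([CH:6]=[CH2:9])=[CH2:4].Clc1ccccc1[CH:8]=[O:7]>>O=C[C:3]1=[CH:6][CH2:9][C@@H:8](c2ccccc2Cl)[O:7][CH2:4]1`. The chloro member is `Cl[C:3]([CH:6]=[CH2:9])=[CH2:4].Clc1ccccc1[CH:8]=[O:7]>>Clc1ccccc1[C@@H:8]1[CH2:9][CH:6]=[C:3](Cl)[CH2:4][O:7]1`. In each, the same aldehyde meets a diene that carries the changed group on C3. We trace the bonds around that atom. C3 takes on no new partner of its own, and it is bonded to C4, an atom where a new bond closes. Two bonds form, C4-O7 and C9-C8. C8-O7 drops to a single bond, C3-C4 drops to a single bond, C6-C9 drops to a single bond, and C6-C3 rises to a double bond. The drawn product ring holds six atoms, and the changed group stays on it at C3. So the group sits one atom away from a forming bond.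

From these structures the forecaster reasoned that the aldehyde would take electron density from the diene. It reasoned that the diene should therefore be as rich in electrons as possible. The forecaster thought that a chlorine on C3 would leave the diene near neutral as a donor. It argued that a formyl group in conjugation would pull density out of the diene and make it a poor donor. The forecaster expected the chloro member to have the lower barrier, and it guessed a figure for the gap.

What follows is electronic energy at ωB97M-V/def2-TZVP on geometries from B3LYP-D3(BJ)/def2-SVP in the gas phase, with each barrier counted from the separated molecules, wherever nothing else is named. The blind forecast that the chloro member would have the lower barrier does not hold: the barrier in electronic energy above the separated molecules at ωB97M-V/def2-TZVP//B3LYP-D3(BJ)/def2-SVP in the gas phase for the formyl member, 21.5 kcal/mol, is lower than that for the chloro member, 26.7 kcal/mol. As to the size of that gap, the blind forecast of 3.0 kcal/mol for the gap by which the chloro member would lie below the other, both barriers taken in electronic energy above the separated molecules at ωB97M-V/def2-TZVP//B3LYP-D3(BJ)/def2-SVP in the gas phase, came out 8.2 kcal/mol too large. Set side by side, the barrier in electronic energy above the separated molecules at ωB97M-V/def2-TZVP//B3LYP-D3(BJ)/def2-SVP in the gas phase of the formyl member lies 5.2 kcal/mol below that of the chloro member.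

Now we look at the transition states, where the reacting atoms form a ring of six atoms on the exo path in both members. By bond order is meant the Wiberg bond order in the IAO basis, by charge the IAO charge, at B3LYP-D3(BJ)/def2-SVP. We take C4-O7 now, the forming bond at the atom beside C3, and set C9-C8 against it. C4-O7 and C9-C8 are about equally far along at the transition state of the chloro member. How evenly do the two bonds change across the pair? The synchronicity at the transition state of the formyl member, 0.87, is smaller than that at the transition state of the chloro member, 0.98. We turn to the atom beside the group. The charge on C4 at the transition state of the chloro member, -0.12 e, is more negative than that at the transition state of the formyl member, -0.09 e. How far have the bonds come, and what of C8, C9 and O7? The two members are about the same in the mean share of their change in bond order that the two forming bonds have made, the charge on C9, the charge on C8 and the charge on O7, all at the transition state. And the place of the saddle point on the path? The transition state is central in both members.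

Now the end of the step. The reaction energy in electronic energy between the separate, relaxed molecules of the two sides at ωB97M-V/def2-TZVP//B3LYP-D3(BJ)/def2-SVP in the gas phase for the chloro member, -27.2 kcal/mol, is higher than that for the formyl member, -30.5 kcal/mol. One more comparison goes on the board: the barrier in electronic energy above the separated molecules at B3LYP-D3(BJ)/def2-SVP in the gas phase for the formyl member, 15.8 kcal/mol, is lower than that for the chloro member, 21.3 kcal/mol.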